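`C[C:5]#[N+:7][S-:1].COC[CH:9]=[C:6](C)C`

Both reactions start from the same partner, `C[C:5]#[N+:7][S-:1]`, and in both it adds across a carbon-carbon double bond that carries two methyl groups on C6 and one hydrogen on C9. For the methoxymethyl member the reaction as drawn is `C[C:5]#[N+:7][S-:1].COC[CH:9]=[C:6](C)C>>COC[C@@H:9]1[S:1][N:7]=[C:5](C)[C:6]1(C)C`. C5-C6 and S1-C9 form in the same step, C5-N7 drops from a triple to a double bond, and C6-C9 drops to a single bond.

One group differs. The methoxymethyl group of `COC[CH:9]=[C:6](C)C` gives way to the formyl group of `C[C:6](C)=[CH:9]C=O`. It stands on C9, an atom that gains a bond. What happens to the barrier, and what changes at the transition state around C9?

How high is the barrier in each member? Energies are given in electronic energy at ωB97M-V/def2-TZVP//B3LYP-D3(BJ)/def2-SVP in the gas phase, unless something else is named, and a barrier is counted from the separated molecules. In the calculation, from the formyl member to the methoxymethyl member the barrier in electronic energy above the separated molecules at ωB97M-V/def2-TZVP//B3LYP-D3(BJ)/def2-SVP in the gas phase goes up by 1.6 kcal/mol, from 11.0 kcal/mol to 12.6 kcal/mol. A second figure stands beside it: the barrier in electronic energy above the separated molecules at B3LYP-D3(BJ)/def2-SVP in the gas phase for the methoxymethyl member, 7.3 kcal/mol, is higher than that for the formyl member, 5.8 kcal/mol.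

Where does each reaction end? As for the products, the reaction energy in electronic energy between the separate, relaxed molecules of the two sides at ωB97M-V/def2-TZVP//B3LYP-D3(BJ)/def2-SVP in the gas phase for the formyl member, -46.4 kcal/mol, is higher than that for the methoxymethyl member, -50.5 kcal/mol.

Charges enter below, and the bond orders are of Wiberg's kind, in the IAO basis and the charges are IAO charges, at B3LYP-D3(BJ)/def2-SVP. How far along the path does each transition state stand? The transition state is early in both members.

The group stands on C9. The next bond to ask about is S1-C9. How long is it at the two transition states? S1-C9 at the transition state of the formyl member, 2.74 Å, is longer than that bond at the transition state of the methoxymethyl member, 2.70 Å. What of the bond at the other carbon of the double bond, C5-C6? C5-C6 at the transition state of the methoxymethyl member, 2.26 Å, is longer than that bond at the transition state of the formyl member, 2.19 Å.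

Which charges sit on the reacting atoms? The atom that carries the group comes next: the charge on C9 at the transition state of the methoxymethyl member, -0.16 e, is more positive than that at the transition state of the formyl member, -0.20 e. Across the double bond, the charge on C6 at the transition state of the methoxymethyl member, 0.00 e, is more negative than that at the transition state of the formyl member, 0.04 e. In the partner that both reactions share, the charge on C5 at the transition state of the formyl member, 0.12 e, and that at the transition state of the methoxymethyl member, 0.11 e, are about the same. The sulfur end of that partner remains: the charge on S1 at the transition state of the methoxymethyl member, 0.01 e, is more negative than that at the transition state of the formyl member, 0.07 e.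

Does the charge on S1 go along with the barrier here?

In this pair the lower barrier in electronic energy above the separated molecules at ωB97M-V/def2-TZVP//B3LYP-D3(BJ)/def2-SVP in the gas phase goes with the more positive charge on S1 at the transition state.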